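`C=N[C:1](N)([C:2]#N)[C-:7]=[NH2+:3]`

Let us start with the bonds. In this step C7-C2 forms and C1-C2 breaks, and that is the whole of the making and breaking. Written out with its labels the step is `C=N[C:1](N)([C:2]#N)[C-:7]=[NH2+:3]>>C=N/[C:1](N)=[C:7](/[C:2]#N)[NH2:3]`.

Look at the reactant `C=N[C:1](N)([C:2]#N)[C-:7]=[NH2+:3]`. C1 carries four groups: the imine nitrogen with its methylene end, an amino group, the cyano group through C2, and C7. C7 is drawn with a negative charge and a double bond to N3, which is drawn with a positive charge. What moves? The cyano group. It leaves C1 and arrives at the neighbouring carbon C7. Now look at the product `C=N/[C:1](N)=[C:7](/[C:2]#N)[NH2:3]`. The formal charges are gone. C7-C1 rises to a double bond, and C7-N3 drops to a single bond, so N3 ends as a plain amino nitrogen on an alkene carbon that also bears the cyano group.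

Which atoms take part at the saddle point? C1, C2 and C7, and there the reacting atoms form a ring of three atoms.

You now have the step in front of you, and two things are open. How high is the barrier for this shift of the cyano group? And how much does that number move when the level changes while the structures stay as they were optimised? Before any energy you need the convention: barriers are counted from the minimum at the reactant end of the path; unless something else is named they are given in electronic energy, in the gas phase, at B3LYP-D3(BJ)/def2-SVP.

Take the geometry's own level as the starting point. For the climb the calculation gives a barrier in electronic energy above the minimum at the reactant end of the path at B3LYP-D3(BJ)/def2-SVP in the gas phase that comes to 19.4 kcal/mol. Where does the path end? The computed answer is a reaction energy in electronic energy between the minima at the two ends of the path at B3LYP-D3(BJ)/def2-SVP in the gas phase that comes to -47.4 kcal/mol.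

Next, keep the basis set and switch off the dispersion term. As for the barrier, in electronic energy in the gas phase, the change from B3LYP-D3(BJ)/def2-SVP to B3LYP/def2-SVP//B3LYP-D3(BJ)/def2-SVP moves the barrier, counted from the minimum at the reactant end of the path, by 0.0 kcal/mol, which counts as about the same. For the energy of the step, this single point yields a reaction energy in electronic energy between the minima at the two ends of the path at B3LYP/def2-SVP//B3LYP-D3(BJ)/def2-SVP in the gas phase that comes to -47.7 kcal/mol.

Then comes the third level, which differs in two respects from the starting one. Here the step ends with a reaction energy in electronic energy between the minima at the two ends of the path at M06-2X/def2-TZVP//B3LYP-D3(BJ)/def2-SVP in the gas phase that comes to -43.6 kcal/mol. What of the barrier? You find that in electronic energy in the gas phase, the change from B3LYP-D3(BJ)/def2-SVP to M06-2X/def2-TZVP//B3LYP-D3(BJ)/def2-SVP raises the barrier, counted from the minimum at the reactant end of the path, by 3.2 kcal/mol.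

Set the three barriers side by side in your notes: with the saddle point and the minima on both sides kept as optimised at B3LYP-D3(BJ)/def2-SVP, the barrier in electronic energy above the minimum at the reactant end of the path in the gas phase comes to 19.4 kcal/mol at B3LYP-D3(BJ)/def2-SVP, 19.4 kcal/mol at B3LYP/def2-SVP and 22.6 kcal/mol at M06-2X/def2-TZVP.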